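`C[CH:7]=[N+:2]=[N-:8].C[C:5](C(=O)C(F)(F)F)=[CH2:3]`

How many numbers can stand as the barrier of this one saddle point, and what does each of them count?

The ring of five reacting atoms, C7, N2, N8, C3 and C5, can be read from the reaction as drawn, `C[CH:7]=[N+:2]=[N-:8].C[C:5](C(=O)C(F)(F)F)=[CH2:3]>>C[C@@H:7]1[N:2]=[N:8][CH2:3][C@:5]1(C)C(=O)C(F)(F)F`. As drawn, from left to right, this step is a 1,3-dipolar cycloaddition of a diazo compound to an alkene. C7-C5 and N8-C3 are the two bonds that form, and they close the ring. C7-N2 drops to a single bond, and C5-C3 drops to a single bond. C7 carries a methyl group, while C5 carries a methyl group and a carbonyl group bearing a trifluoromethyl group. That carbonyl group is s-trans at the transition state.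

Two matters stay open. In which kind of energy is the height of the saddle point quoted? From which starting point does the count run?

What follows is electronic energy at ωB97M-V/def2-TZVP on geometries from B3LYP-D3(BJ)/def2-SVP in the gas phase, with each barrier counted from the separated molecules, wherever nothing else is named. In the calculation, the step has a barrier of 9.1 kcal/mol at ωB97M-V/def2-TZVP//B3LYP-D3(BJ)/def2-SVP in the gas phase, in electronic energy, above the separated molecules. Zero-point energy comes in next, and the step then has a barrier of 11.1 kcal/mol at ωB97M-V/def2-TZVP//B3LYP-D3(BJ)/def2-SVP in the gas phase, in electronic energy with zero-point energy, above the separated molecules. Enthalpy is the next kind of energy, with a barrier of 10.1 kcal/mol at ωB97M-V/def2-TZVP//B3LYP-D3(BJ)/def2-SVP in the gas phase, in enthalpy, above the separated molecules. Free energy comes after it, with a barrier of 25.0 kcal/mol at ωB97M-V/def2-TZVP//B3LYP-D3(BJ)/def2-SVP in the gas phase, in free energy (harmonic, 1 atm), above the separated molecules. The treatment of the low modes is the next term, and it gives a barrier of 25.0 kcal/mol at ωB97M-V/def2-TZVP//B3LYP-D3(BJ)/def2-SVP in the gas phase, in free energy (low modes after Grimme, 1 atm), above the separated molecules. The standard state of a free energy for a dissolved species is the concentration at which that species is taken to stand. A change of standard state gives a barrier of 23.1 kcal/mol at ωB97M-V/def2-TZVP//B3LYP-D3(BJ)/def2-SVP in the gas phase, in free energy (low modes after Grimme, 1 M), above the separated molecules.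

The second question concerns the zero of the count. The two partners can meet in a complex, and that complex is a starting point of its own. The step then has a barrier of 14.9 kcal/mol at ωB97M-V/def2-TZVP//B3LYP-D3(BJ)/def2-SVP in the gas phase, in electronic energy, above the complex of the two partners. In free energy, the same starting point gives a barrier of 17.4 kcal/mol at ωB97M-V/def2-TZVP//B3LYP-D3(BJ)/def2-SVP in the gas phase, in free energy (low modes after Grimme, 1 M), above the complex of the two partners. Counted from the complex of the two partners the barrier in electronic energy at B3LYP-D3(BJ)/def2-SVP in the gas phase is 8.8 kcal/mol higher than counted from the separated molecules. One caution: in a basis of this size each partner borrows the other's basis functions once the two are close, which lowers the complex and the transition state by a few kcal/mol against the separated molecules (basis-set superposition).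

The path leads on to the ring as drawn. The step has a -20.9 kcal/mol reaction energy at B3LYP-D3(BJ)/def2-SVP in the gas phase, in electronic energy, between the minima at the two ends of the path. It also has a -29.7 kcal/mol reaction energy at ωB97M-V/def2-TZVP//B3LYP-D3(BJ)/def2-SVP in the gas phase, in electronic energy, between the minima at the two ends of the path.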